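Look at what sits around the reacting atoms in `C[C@@:4](C(F)F)([CH2:6][CH:7]=[CH2:1])[CH:2]=[CH2:5]`. C4 is a quaternary carbon that carries a methyl group, a difluoromethyl group, the vinyl arm through C2 and the allyl arm through C6. C1 and C5 are both unsubstituted methylene ends of double bonds. To reach `C/[C:4](C(F)F)=[CH:2]/[CH2:5][CH2:1][CH:7]=[CH2:6]`, C1-C5 forms and C6-C4 breaks. C4-C2 rises to a double bond and C7-C6 rises to a double bond. C1-C7 drops to a single bond and C2-C5 drops to a single bond. At the transition state the reacting atoms form a ring of six atoms, in the boat shape.

The forecaster reasoned that cutting the allyl arm off the fully substituted C4 should be made easier by its load of groups. It thought that the methyl and difluoromethyl groups would steady some radical character at C4 as the bond loosens, and it expected only slight help from the fluorinated group. The forecaster argued that the boat shape would bring eclipsing across the ring and repulsion between C2 and C7, so it expected the climb to stay a demanding one. For the reaction energy, the forecaster reasoned that a trisubstituted alkene in place of a terminal one should favour the product. It expected the disappearance of the quaternary carbon to push the same way, so the step should release energy.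

Before any energy, the convention: the level is ωB97M-V/def2-TZVP//B3LYP-D3(BJ)/def2-SVP in the gas phase and the energies are given in electronic energy, unless something else is named; a barrier is counted from the reactant at its lowest located minimum. For this saddle point the calculation gives a 48.5 kcal/mol barrier in electronic energy above the reactant at its lowest located minimum at ωB97M-V/def2-TZVP//B3LYP-D3(BJ)/def2-SVP in the gas phase. On the height of the climb, the blind forecast of 37.0 kcal/mol for the barrier in electronic energy above the reactant at its lowest located minimum at ωB97M-V/def2-TZVP//B3LYP-D3(BJ)/def2-SVP in the gas phase lies 11.5 kcal/mol under the calculated value. The two sides of the equation are separated by a reaction energy in electronic energy between the separate, relaxed molecules of the two sides at ωB97M-V/def2-TZVP//B3LYP-D3(BJ)/def2-SVP in the gas phase that comes to 0.1 kcal/mol. The blind forecast of -8.0 kcal/mol for the reaction energy in electronic energy between the separate, relaxed molecules of the two sides at ωB97M-V/def2-TZVP//B3LYP-D3(BJ)/def2-SVP in the gas phase lies 8.1 kcal/mol under the calculated value.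

One saddle point can be quoted with several numbers: keeping the structures of the saddle point and of the minima on both sides as B3LYP-D3(BJ)/def2-SVP gave them, the barrier in electronic energy above the reactant at its lowest located minimum in the gas phase is 40.2 kcal/mol at B3LYP-D3(BJ)/def2-SVP, 42.2 kcal/mol at B3LYP/6-31G(d), 39.1 kcal/mol at B3LYP-D3(BJ)/def2-TZVP, 46.5 kcal/mol at M06-2X/def2-TZVP and 48.5 kcal/mol at ωB97M-V/def2-TZVP. Against the level of the geometry itself, going from B3LYP-D3(BJ)/def2-SVP to B3LYP/6-31G(d)//B3LYP-D3(BJ)/def2-SVP, in electronic energy in the gas phase, raises the barrier, counted from the reactant at its lowest located minimum, by 2.0 kcal/mol. With the triple-zeta basis, going from B3LYP-D3(BJ)/def2-SVP to B3LYP-D3(BJ)/def2-TZVP//B3LYP-D3(BJ)/def2-SVP, in electronic energy in the gas phase, lowers the barrier, counted from the reactant at its lowest located minimum, by 1.1 kcal/mol. With another functional, going from B3LYP-D3(BJ)/def2-SVP to M06-2X/def2-TZVP//B3LYP-D3(BJ)/def2-SVP, in electronic energy in the gas phase, raises the barrier, counted from the reactant at its lowest located minimum, by 6.3 kcal/mol.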